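In `COC(=O)C[N+:4](=[CH2:5])[O-:6].C/[CH:3]=[CH:9]\CC#N>>COC(=O)C[N:4]1[CH2:5][C@H:9](CC#N)[C@H:3](C)[O:6]1`, N4 bears O6, the methylene end C5 and a methylene group that leads on to the methyl ester. N4 carries a formal positive charge and O6 a formal negative charge. On the other partner, C3 bears a methyl group and C9 a cyanomethyl group, and the two substituents stand cis across C9-C3. Two bonds form, C5-C9 and O6-C3, while C5-N4 drops to a single bond and C9-C3 drops to a single bond. The drawn product has a ring of five atoms: N4, C5, C9, C3 and O6. As drawn, from left to right, this step is a 1,3-dipolar cycloaddition of a nitrone to an alkene. The saddle point treated here is the endo one, with methyl as the reference group.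

The forecaster reasoned that the ester would affect the nitrone only mildly, by induction. The nitrone should then stay fairly reactive, with C5 open to attack. The forecaster judged the alkene unactivated, since neither substituent would conjugate with the double bond. The forecaster expected a slow partner, with both alkene carbons substituted. The forecaster reasoned that exchanging the carbon-carbon pi bond and the nitrone pi system for two sigma bonds would make the step exothermic, and that eclipsed substituents in the new ring would temper the gain.

What follows is electronic energy at ωB97M-V/def2-TZVP on geometries from B3LYP-D3(BJ)/def2-SVP in the gas phase, with each barrier counted from the separated molecules, wherever nothing else is named. The calculation finds a 10.9 kcal/mol barrier at ωB97M-V/def2-TZVP//B3LYP-D3(BJ)/def2-SVP in the gas phase, in electronic energy, above the separated molecules. On the height of this climb, the blind forecast of 17.5 kcal/mol for the barrier in electronic energy above the separated molecules at ωB97M-V/def2-TZVP//B3LYP-D3(BJ)/def2-SVP in the gas phase was 6.6 kcal/mol too high.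

The same saddle point can be quoted in other kinds of energy. First in line stands a 13.0 kcal/mol barrier at ωB97M-V/def2-TZVP//B3LYP-D3(BJ)/def2-SVP in the gas phase, in electronic energy with zero-point energy, above the separated molecules. The next quantity is the heat taken up at constant pressure in passing to the saddle point. That quantity comes to a 12.0 kcal/mol barrier at ωB97M-V/def2-TZVP//B3LYP-D3(BJ)/def2-SVP in the gas phase, in enthalpy, above the separated molecules. The next entry in the sequence is a 28.0 kcal/mol barrier at ωB97M-V/def2-TZVP//B3LYP-D3(BJ)/def2-SVP in the gas phase, in free energy (harmonic, 1 atm), above the separated molecules. The treatment of the low modes enters with a 27.9 kcal/mol barrier at ωB97M-V/def2-TZVP//B3LYP-D3(BJ)/def2-SVP in the gas phase, in free energy (low modes after Grimme, 1 atm), above the separated molecules. The standard state enters with a 26.1 kcal/mol barrier at ωB97M-V/def2-TZVP//B3LYP-D3(BJ)/def2-SVP in the gas phase, in free energy (harmonic, 1 M), above the separated molecules. Both changes at once give a 26.0 kcal/mol barrier at ωB97M-V/def2-TZVP//B3LYP-D3(BJ)/def2-SVP in the gas phase, in free energy (low modes after Grimme, 1 M), above the separated molecules.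

The last variable is the level of theory. Here, level after level on the same structures (the saddle point and the minima on both sides, from B3LYP-D3(BJ)/def2-SVP), the barrier in electronic energy above the separated molecules in the gas phase reads 2.7 kcal/mol at B3LYP-D3(BJ)/def2-SVP, 14.0 kcal/mol at B3LYP/6-31G(d), 11.8 kcal/mol at M06-2X/def2-TZVP, 10.3 kcal/mol at ωB97X-D/6-311+G(d,p) and 10.9 kcal/mol at ωB97M-V/def2-TZVP. Taking the other levels in turn, with B3LYP-D3(BJ)/def2-SVP as the reference, B3LYP/6-31G(d)//B3LYP-D3(BJ)/def2-SVP gives a barrier, counted from the separated molecules, that is 11.3 kcal/mol higher, in electronic energy in the gas phase. Next, with B3LYP-D3(BJ)/def2-SVP as the reference, M06-2X/def2-TZVP//B3LYP-D3(BJ)/def2-SVP gives a barrier, counted from the separated molecules, that is 9.1 kcal/mol higher, in electronic energy in the gas phase. Finally, with B3LYP-D3(BJ)/def2-SVP as the reference, ωB97X-D/6-311+G(d,p)//B3LYP-D3(BJ)/def2-SVP gives a barrier, counted from the separated molecules, that is 7.6 kcal/mol higher, in electronic energy in the gas phase.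

The path then reaches the ring product. The step closes with a reaction energy of -30.3 kcal/mol at ωB97M-V/def2-TZVP//B3LYP-D3(BJ)/def2-SVP in the gas phase, in electronic energy, between the minima at the two ends of the path. The same path also carries a reaction energy of -24.0 kcal/mol at B3LYP-D3(BJ)/def2-SVP in the gas phase, in electronic energy, between the minima at the two ends of the path. The full balance stands at a reaction energy of -39.1 kcal/mol at ωB97M-V/def2-TZVP//B3LYP-D3(BJ)/def2-SVP in the gas phase, in electronic energy, between the separate, relaxed molecules of the two sides. The blind forecast of -23.0 kcal/mol for the reaction energy in electronic energy between the separate, relaxed molecules of the two sides at ωB97M-V/def2-TZVP//B3LYP-D3(BJ)/def2-SVP in the gas phase was 16.1 kcal/mol too high.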